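`COC(OC)[C@H:5]([CH:3]=[CH2:7])[N+:9](C)(C)[O-:4]>>COC(OC)/[CH:5]=[CH:3]/[CH2:7][O:4][N:9](C)C`

`C[N+:9](C)([C@H:5](c1cc(F)cc(F)c1)[CH:3]=[CH2:7])[O-:4]>>C[N:9](C)[O:4][CH2:7]/[CH:3]=[CH:5]/c1cc(F)cc(F)c1`

Read from left to right, both reactions drawn here are of one class: each is a [2,3]-Meisenheimer rearrangement of an allylic amine oxide.

Same in the dimethoxymethyl member and the 3,5-difluorophenyl member: the starting molecule is an amine oxide whose nitrogen, N9, carries two methyl groups and a formal positive charge, and whose oxygen, O4, carries a formal negative charge. N9 is also bonded to C5, a stereocentre with one hydrogen. C5 carries a vinyl group made of C3 and C7, with C7 as its methylene end. In both reactions, C7-O4 forms and C5-N9 breaks. C3-C5 rises to a double bond, and C7-C3 drops to a single bond.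

One group is changed, and it sits on C5. The dimethoxymethyl member has a carbon there bearing one hydrogen and two methoxy groups. The 3,5-difluorophenyl member has a benzene ring there, joined through one ring carbon, with fluorine on both positions meta to that carbon. So the changed group stands directly on a reacting atom: the carbon that loses its bond to nitrogen and ends up in the new double bond.

Each product is neutral. N9 keeps its two methyl groups and stays bonded to O4, and O4 is now bonded to C7. The new alkene is drawn trans, with the changed group on C5 and the methylene C7 on C3. C5 is no longer a stereocentre.

A barrier means, for both members, the height above the reactant at its lowest located minimum; gaps of 1.0 kcal/mol or less are left uncalled; every barrier below is an electronic energy at B3LYP-D3(BJ)/def2-SVP; the geometries come from the gas phase for both media.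

The dimethoxymethyl member's barrier stands at 8.9 kcal/mol and the 3,5-difluorophenyl member's at 6.1 kcal/mol in the gas phase; between the two lies a gap of 2.8 kcal/mol, the 3,5-difluorophenyl member being the lower.

In a conductor-like polarizable continuum model of acetonitrile one finds a barrier of 13.2 kcal/mol for the dimethoxymethyl member and of 8.1 kcal/mol for the 3,5-difluorophenyl member; between the two lies a gap of 5.1 kcal/mol, the 3,5-difluorophenyl member being the lower.

The change from the gas phase to the conductor-like model of acetonitrile moves the dimethoxymethyl member's barrier by +4.3 kcal/mol and the 3,5-difluorophenyl member's by +2.0 kcal/mol; with its sign, as the 3,5-difluorophenyl member's barrier less the dimethoxymethyl member's, the gap reads -2.8 kcal/mol and then -5.1 kcal/mol: a move of 2.3 kcal/mol.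

With 128 pairs of 81 reactions of this class counted, a barrier's move has a median size of 4.5 kcal/mol, a gap's move one of 0.8 kcal/mol, and eight of ten gaps move by no more than 1.3 kcal/mol; of the 64 pairs whose gap is called in the gas phase, the order in the conductor-like model of acetonitrile is the same in 56, the reverse in none and too close to call in 8; this pair is among those counted.

Turning to a further pair of the class, the estimate of the gap in the conductor-like model of acetonitrile is the gap in the gas phase, to within 1.3 kcal/mol in eight cases of ten; against a gap's 0.8 kcal/mol, a barrier's own median move is 4.5 kcal/mol: twice as much or more; these numbers leave aside how near the continuum model comes to the truth.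

This pair's own move of the gap, 2.3 kcal/mol, lies beyond the 1.3 kcal/mol that covers eight cases of ten; the 3,5-difluorophenyl member has the lower barrier in the gas phase and in the conductor-like model of acetonitrile alike: the order holds.

How often such an estimate holds was counted on some computed cases of the class; for further cases it may hold less often.

Outside that comparison, on the same geometries, the more reliable ωB97M-V/def2-TZVP gives gas-phase barriers of 19.9 kcal/mol for the dimethoxymethyl member and 14.4 kcal/mol for the 3,5-difluorophenyl member.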